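`c1ccc([N+:4](=[CH2:8])[O-:6])cc1.C1CC1[C:9]#[CH:1]`

On the board, a phenyl ring sits on N4, which also carries O6 and the methylene carbon C8, and across from them the alkyne carries a cyclopropyl ring on C9 and a lone hydrogen on C1: `c1ccc([N+:4](=[CH2:8])[O-:6])cc1.C1CC1[C:9]#[CH:1]>>c1ccc([N:4]2[CH2:8][C:9](C3CC3)=[CH:1][O:6]2)cc1`. Two bonds form, C8-C9 and O6-C1, C9-C1 drops from a triple to a double bond, and C8-N4 drops to a single bond. The product holds a five-membered ring of O6, N4, C8, C9 and C1. As drawn, from left to right, this step is a 1,3-dipolar cycloaddition of a nitrone to an alkyne.

The forecaster judged that the phenyl ring would stabilise the reactant slightly and that the cyclopropyl group would act as a weak donor. It reasoned that a plain alkyl alkyne would be a rather unreactive partner for a nitrone. It expected a barrier above that of a terminal alkyne with an ester. The forecaster reasoned that trading a carbon-carbon pi bond and the nitrogen-carbon pi bond for two sigma bonds would be strongly exothermic. It thought the weak nitrogen-oxygen single bond and the lost conjugation into the phenyl ring would cost some energy.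

Before we write any energy down, we fix the convention: unless the sentence names something else, read every energy as electronic energy at ωB97M-V/def2-TZVP on geometries from B3LYP-D3(BJ)/def2-SVP in the gas phase and every barrier as measured from the separated molecules. How high does the saddle point stand? The calculation gives a barrier that comes to 12.1 kcal/mol above the separated molecules, in electronic energy at ωB97M-V/def2-TZVP//B3LYP-D3(BJ)/def2-SVP in the gas phase. The blind forecast of 16.0 kcal/mol for the barrier in electronic energy above the separated molecules at ωB97M-V/def2-TZVP//B3LYP-D3(BJ)/def2-SVP in the gas phase turned out 3.9 kcal/mol too high.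

Now the zero. The two partners also settle into a complex, the minimum at the reactant end of the path. From that minimum we count a barrier that comes to 18.2 kcal/mol above the complex of the two partners, in electronic energy at ωB97M-V/def2-TZVP//B3LYP-D3(BJ)/def2-SVP in the gas phase. Now the two zeros side by side: counted from the complex of the two partners the barrier in electronic energy at B3LYP-D3(BJ)/def2-SVP in the gas phase is 7.5 kcal/mol higher than counted from the separated molecules. Keep basis-set superposition in mind: with a double-zeta basis, partners that sit close use each other's basis functions, so the complex and the saddle point both come out a few kcal/mol too low relative to the separated molecules.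

Next we hold the zero at the separated molecules and keep the structures, and we change only the level. Level after level on the same structures (the saddle point and the minima on both sides, from B3LYP-D3(BJ)/def2-SVP), the barrier in electronic energy above the separated molecules in the gas phase reads 7.1 kcal/mol at B3LYP-D3(BJ)/def2-SVP, 11.4 kcal/mol at B3LYP-D3(BJ)/def2-TZVP, 9.4 kcal/mol at PBE0-D3(BJ)/def2-TZVP, 12.9 kcal/mol at ωB97X-D/6-311+G(d,p) and 12.1 kcal/mol at ωB97M-V/def2-TZVP. Against the level of the geometry, going from B3LYP-D3(BJ)/def2-SVP to B3LYP-D3(BJ)/def2-TZVP//B3LYP-D3(BJ)/def2-SVP, in electronic energy in the gas phase, raises the barrier, counted from the separated molecules, by 4.3 kcal/mol. In the same comparison, going from B3LYP-D3(BJ)/def2-SVP to PBE0-D3(BJ)/def2-TZVP//B3LYP-D3(BJ)/def2-SVP, in electronic energy in the gas phase, raises the barrier, counted from the separated molecules, by 2.3 kcal/mol. Last in that row, going from B3LYP-D3(BJ)/def2-SVP to ωB97X-D/6-311+G(d,p)//B3LYP-D3(BJ)/def2-SVP, in electronic energy in the gas phase, raises the barrier, counted from the separated molecules, by 5.8 kcal/mol.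

Where does the step lead? We find a reaction energy of -45.8 kcal/mol between the minima at the two ends of the path, in electronic energy at ωB97M-V/def2-TZVP//B3LYP-D3(BJ)/def2-SVP in the gas phase. Next comes a reaction energy of -45.7 kcal/mol between the minima at the two ends of the path, in electronic energy at B3LYP-D3(BJ)/def2-SVP in the gas phase. We also have a reaction energy of -51.9 kcal/mol between the separate, relaxed molecules of the two sides, in electronic energy at ωB97M-V/def2-TZVP//B3LYP-D3(BJ)/def2-SVP in the gas phase. The blind forecast of -42.0 kcal/mol for the reaction energy in electronic energy between the separate, relaxed molecules of the two sides at ωB97M-V/def2-TZVP//B3LYP-D3(BJ)/def2-SVP in the gas phase turned out 9.9 kcal/mol too high.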